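On seeing `C(/c1nccn1-c1cc(Cl)ccc1)=C\C(/[CH:1]=[CH:5]/c1nccn1-c1cc(Cl)ccc1)=O.[CH:7]1C[CH:3]=[CH:8][CH:2]=1>>[C@H:1]1(C(=O)/C=C/c2nccn2-c2cc(ccc2)Cl)[C@@H:5]([C@@H:7]2C[C@H:3]1[CH:8]=[CH:2]2)c1nccn1-c1cc(Cl)ccc1`, the forecaster thought that cyclopentadiene would add across one alkene arm of the substrate, with the other arm as a spectator. The forecaster was given the drawings, the changing bonds, the method and the questions, but no number.

In kind, the step is a Diels-Alder reaction.

Which forming bond should be the shorter? The forecaster reasoned that the ketone would make C5 the more electrophilic end of the alkene. It expected the diene to attack there first. Charge coming from the diene should collect on the carbonyl side. On those electronic grounds C5-C7 should be the shorter forming bond, and C1-C3 should be the longer one.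

How wide should the gap between them be? The forecaster argued that two factors would reduce it. The twisted ring on C5 should hinder close approach. That ring should also stabilise charge developing at C5, and it should partly oppose the polarisation set by the ketone. The forecaster concluded that a gap would remain in reduced form.

How high should the barrier be? The forecaster judged cyclopentadiene to be a very reactive diene and the ketone to be a good activator. It expected the substituent on C5 to cost some reactivity, by hindering approach and through lost conjugation between the alkene and the ring. It reasoned that the stacked partners in the gas phase would keep some of their attraction at the saddle point. It assumed that no catalyst would help and that the method would tend to give somewhat high barriers.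

The origin of coordinates and energies is OrbMol v2, which is a neural network potential. The potential was fitted to ωB97M-V/def2-TZVPD. Geometries and energies both carry a correction from a small network trained on related steps at the potential's target DFT level. Counting starts at the two partners' complex, with gas-phase electronic energy.

Two bonds form between the partners: C5-C7 and C1-C3. How long are they at the transition state? The optimised structure shows a C5-C7 length of 2.11 Å at the transition state, beside C5-C7 measuring 1.57 Å at the product end. The blind guess of 2.13 Å for C5-C7 at the saddle point is 0.02 Å longer than the calculated value. For the other forming bond, the computation shows C1-C3 measuring 2.31 Å at the saddle, beside a C1-C3 length of 1.57 Å at the path's product end. The blind guess of 2.38 Å for C1-C3 at the saddle point is 0.07 Å longer than the calculated value. Side by side, C5-C7 at the transition state, 2.11 Å, is shorter than C1-C3, 2.31 Å.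

Next come the bonds around them. GFN2-xTB gave both the charges and the Wiberg bond orders. As drawn, C1-C5 drops to a single bond in the product. In the ring of the cyclopentadiene, C7-C2 and C8-C3 drop to single bonds, and C2-C8 becomes a double bond. At the saddle point the forming bonds show a bond order of 0.36 for C5-C7 at the saddle and a bond order of 0.26 for C1-C3. The alkene bond of the substrate shows a bond order of 1.41 for C1-C5. The ring of the cyclopentadiene shows a bond order of 1.43 for C7-C2, a bond order of 1.40 for C2-C8 and a bond order of 1.49 for C8-C3.

What remains is the energy. The step comes with a reaction energy of -21.3 kcal/mol from one end of the path to the other. For the height of the saddle point, the calculation gives an 18.0 kcal/mol barrier. The blind forecast of 16.0 kcal/mol for the barrier lies 2.0 kcal/mol under the calculated value. The start is one located arrangement of the partners, in one conformer, which need not be the lowest. The carbonyl group on the alkene lies under the diene (endo), and the other approach is not told here.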